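Notes to self on the ring opening of `[H]/N=[C:7]1\[C:2](=C)[C:4](=O)[NH:8]1`. Two bonds have to go: C7-C2 breaks and N8-C4 breaks. No new bond is made between atoms that were apart. The starting ring is drawn with four atoms, C7, C2, C4 and N8, joined in that sequence. C2 carries the methylene group outside the ring, C4 carries the carbonyl oxygen, C7 carries the imine nitrogen outside the ring, and N8 holds a hydrogen. Cutting the two ring bonds named above leaves C2 still joined to C4, and C7 still joined to N8, so the molecule falls into two fragments: `C=[C:2]=[C:4]=O` and `N=[C:7]=[NH:8]`. In the drawings C4-C2 rises to a double bond and N8-C7 rises to a double bond. The whole thing written out is `[H]/N=[C:7]1\[C:2](=C)[C:4](=O)[NH:8]1>>C=[C:2]=[C:4]=O.N=[C:7]=[NH:8]`. At the saddle point the reacting atoms form a ring of four atoms.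

Questions to carry along the path. How high is the climb? Where in the stretch of bond change does the transition state lie? How do C7-C2 and N8-C4 stand at the points along the way, in length and in bond order? Is there a stop on the way, or does the path run through?

Conventions, so I do not trip over them when I reread this: by bond order is meant the Wiberg bond order in the IAO basis, by charge the IAO charge. And for the energies: unless something else is named, an energy here is an electronic energy at B3LYP-D3(BJ)/def2-SVP in the gas phase, and a barrier is counted from the minimum at the reactant end of the path.

On the question of a stop, the path runs in one stage.

Now walk it from the reactant end. The thing to watch is the pair of ring bonds being cut, each with its own length and bond order, next to the energy at that place. In the calculation, at 25% of the stretch of the path in which the bonds change the electronic energy at B3LYP-D3(BJ)/def2-SVP in the gas phase is 40.5 kcal/mol above the minimum at the reactant end of the path, with C7-C2 at 1.97 Å (bond order 0.69), N8-C4 at 1.48 Å (0.94).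

Next thing to look at is the top of the profile, with the same two bonds read off again there. As for its place, the transition state comes at 60% of the stretch of the path in which the bonds change. The computed path says that at 60% of the stretch of the path in which the bonds change the electronic energy at B3LYP-D3(BJ)/def2-SVP in the gas phase is 68.8 kcal/mol above the minimum at the reactant end of the path, with C7-C2 at 2.39 Å (bond order 0.18), N8-C4 at 1.77 Å (0.51). Comparing the two cuts there, at the transition state, C7-C2 is further along than N8-C4. Each bond also has its own midpoint on the path: C7-C2 is half changed at 40% of the stretch of the path in which the bonds change, and N8-C4 is half changed at 58% of that stretch. For the character of the saddle point, judged by how far the bond changes have come, the transition state is late.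

That leaves the height of the climb, which I want written down at both levels side by side for later use. The path's own geometry level yields a barrier of 68.8 kcal/mol in electronic energy above the minimum at the reactant end of the path at B3LYP-D3(BJ)/def2-SVP in the gas phase. The single-point refinement on the same geometries comes out as a barrier of 72.3 kcal/mol in electronic energy above the minimum at the reactant end of the path at ωB97M-V/def2-TZVP//B3LYP-D3(BJ)/def2-SVP in the gas phase.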